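On seeing `C=[N:8][C:4](=O)[O:1][C:9](=C)C>>C=[N:8][C:9](=C)C.O=[C:4]=[O:1]`, the forecaster thought of carbon dioxide leaving in one motion. I want to read the drawing for myself before I go on. C4 carries a carbonyl oxygen. It also carries N8 and O1. N8 is double-bonded to a methylene carbon. O1 leads on to C9. C9 carries a methyl group and a methylene end. The product side has two molecules. In `C=[N:8][C:9](=C)C`, N8 is bonded to C9. In `O=[C:4]=[O:1]`, C4 and O1 remain bonded. So C9-N8 forms. C9-O1 breaks, and C4-N8 breaks. C4-O1 rises to a double bond. That makes two bonds broken and one made. The reacting atoms N8, C4, O1 and C9 form a ring of four atoms at the transition state. I commit to that ring as my frame.

Now I follow the forecaster through that ring. The forecaster pictured a single event. It pictured the lone pair on N8 reaching for C9. It reasoned that C9-O1 would let go in the same motion. The forecaster judged this approach awkward, since the departing oxygen would still be attached. It argued that such an arrangement would be electronically close to forbidden. The forecaster thought that a lone pair held in the plane of the carbon-nitrogen double bond would make N8 a weak nucleophile. It reasoned that C9 would be a poor target too, with its pi system conjugated with O1. The forecaster inferred that the barrier should lie in the range of concerted four-center decarboxylations. It reasoned that the forming C9-N8 bond would still be long at the saddle point. It guessed that the breaking C9-O1 bond would be stretched. The forecaster argued that a four-center shift would force both partial bonds to be well developed. It concluded that the transition state would be central, balanced between reactant and product.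

I turn to the calculation now, and I take the geometry before any energy. The path opens with C9-O1 at 1.40 Å at the reactant end of the path and C4-N8 at 1.42 Å. Both of those bonds have to break. Now I move to the transition state. I find C9-N8 at 1.83 Å at the transition state for the new bond. The forecast of 2.00 Å for C9-N8 came out 0.17 Å too long. Across C9 I find C9-O1 at 1.83 Å. On the oxygen side, the forecast of 1.90 Å for C9-O1 came out 0.07 Å too long, which counts as a hit. What about the bond at C4? I find C4-N8 at 1.48 Å. I also write down C9-N8 at 1.41 Å at the product end of the path.

Next I need a second measure. By bond order is meant the Wiberg bond order in the IAO basis, by charge the IAO charge, at B3LYP-D3(BJ)/def2-SVP. The two bonds at C9 show C9-N8 with a bond order of 0.51 at the transition state and C9-O1 with a bond order of 0.47. The two bonds at C4 show C4-N8 with a bond order of 0.86 and C4-O1 with a bond order of 1.28. I set one against the other: the bond order of C9-O1 at the transition state, 0.47, is smaller than that of C4-N8, 0.86.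

Where does the charge sit? For O1 I have -0.31 e on O1 at the reactant end of the path, then -0.42 e on O1 at the transition state. For N8 I have -0.29 e on N8 at the reactant end of the path, then -0.14 e on N8 at the transition state. For C4 I have 0.58 e on C4 at the reactant end of the path, then 0.58 e on C4 at the transition state.

How far has each bond come? I go bond by bond. C9-N8 stands at 47% of its change in bond order. C9-O1 stands at 51% of its change in bond order. C4-N8 stands at 16% of its change in bond order. Along the path C4-N8 lags behind C9-N8, and along the path C4-N8 lags behind C9-O1. The step carries a synchronicity of 0.71 at the transition state. Along the path the bonds change in one stage. On average the three forming and breaking bonds stand at 38% of their change in bond order at the transition state. As for the overall shape of the saddle point, the blind forecast that the transition state would be central does not hold: the saddle point is early.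

The energy remains, and I have left it for the end. What follows is electronic energy at ωB97M-V/def2-TZVP on geometries from B3LYP-D3(BJ)/def2-SVP in the gas phase wherever nothing else is named, with each barrier counted from the minimum at the reactant end of the path. Across the whole step the calculation has a reaction energy in electronic energy between the minima at the two ends of the path at ωB97M-V/def2-TZVP//B3LYP-D3(BJ)/def2-SVP in the gas phase that comes to -19.7 kcal/mol. For the climb, I arrive at a barrier in electronic energy above the minimum at the reactant end of the path at ωB97M-V/def2-TZVP//B3LYP-D3(BJ)/def2-SVP in the gas phase that comes to 48.2 kcal/mol. The blind forecast of 43.0 kcal/mol for the barrier in electronic energy above the minimum at the reactant end of the path at ωB97M-V/def2-TZVP//B3LYP-D3(BJ)/def2-SVP in the gas phase came out 5.2 kcal/mol too low.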